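In `Fc1cccc(-c2cc[c:1]([N+:6]#[C-:5])cc2)c1>>Fc1cccc(-c2cc[c:1]([C:5]#[N:6])cc2)c1`, the bond C1-C5 has to form and the bond C1-N6 has to break.

The step drawn here, read from left to right, is a rearrangement of an isocyanide to a nitrile.

What is the reactant? The molecule `[C-:5]#[N+:6][c:1]1ccc(-c2cccc(F)c2)cc1` is built from two six-membered benzene rings, joined by one carbon-carbon single bond. One ring carries a fluorine atom, meta to that link. The other ring holds the reacting carbon C1, para to the link.

What sits at the reacting atoms as drawn? C1 is a ring carbon with two ring neighbours, and its third bond goes to N6. N6 carries a formal positive charge and has two neighbours, C1 and C5, with a triple bond to C5. C5 carries a formal negative charge and stands at the end of the group, bonded to N6 alone. Neither C1 nor C5 bears a hydrogen atom.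

Which parts of the molecule stay as they are? C1 keeps both of its ring bonds. A triple bond joins C5 and N6 on both sides of the reaction. The ring with the fluorine atom is drawn alike on both sides, as is the link between the rings, and no hydrogen atom changes its place.

What is new in the product? In `[N:6]#[C:5][c:1]1ccc(-c2cccc(F)c2)cc1`, the ring carbon C1 now bears C5 through the new bond C1-C5. N6 is now the end atom of the group, and neither C5 nor N6 carries a formal charge.

On geometries from B3LYP-D3(BJ)/def2-SVP throughout: electronic energies in the gas phase, with barriers from the reactant at its lowest located minimum.

This step's barrier reads 41.8 kcal/mol at B3LYP/def2-SVP and 42.0 kcal/mol at B3LYP-D3(BJ)/def2-SVP, a move by +0.2 kcal/mol.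

Over 192 steps of the class, computed alike, that change has a median of +0.2 kcal/mol; its middle eight tenths run from -0.1 kcal/mol to +0.4 kcal/mol: this step lies inside that span.

The class's median move, +0.2 kcal/mol, is small: what counts on a next step of this class computed alike is the allowance: the barrier at B3LYP/def2-SVP with the median added came within 0.3 kcal/mol of the barrier at B3LYP-D3(BJ)/def2-SVP in eight of ten or more of these steps.

For this step the sum is 42.0 kcal/mol and the barrier at B3LYP-D3(BJ)/def2-SVP 42.0 kcal/mol: 0.0 kcal/mol apart, within the allowance.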